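In `C[Si](C)(C)O[C:5](=[CH2:4])[O:7][CH2:9]/[CH:8]=[CH:1]/Br`, the bromo member, a bromine sits on C1, the outer end of the double bond between C1 and C8. Next along is C9, a methylene carbon joined to O7. The other double bond runs from C5 to the methylene carbon C4, and C5 also carries the oxygen with the trimethylsilyl group. The fluoro member, `C[Si](C)(C)O[C:5](=[CH2:4])[O:7][CH2:9]/[CH:8]=[CH:1]/F`, has a fluorine on C1 and is otherwise the same.

Where does the halogen stand relative to the bonds that change? The product of the bromo member is `[CH2:9]=[CH:8][C@H:1](Br)[CH2:4][C:5](=[O:7])O[Si](C)(C)C`, and that of the fluoro member is `[CH2:9]=[CH:8][C@H:1](F)[CH2:4][C:5](=[O:7])O[Si](C)(C)C`. C4-C1 forms and O7-C9 breaks. The reacting atoms form a ring of six atoms, and the halogen stands directly on C1, an atom that gains a bond.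

What should the halogen do to the barrier? The forecaster reasoned that the tightly held lone pairs and strong inductive pull of fluorine would repel the incoming C4. It argued that fluorine would also resist the partial positive character developing across C1 and C9 as the carbon-oxygen bond loosened. The forecaster thought that bromine would spread its electron cloud away from C4 and donate its lone pairs into the allylic system. The forecaster concluded that the bromo member would have the lower barrier and put a figure on the gap.

The level is ωB97M-V/def2-TZVP//B3LYP-D3(BJ)/def2-SVP in the gas phase, the energies are given in electronic energy and a barrier is counted from the reactant at its lowest located minimum, unless something else is named. The blind forecast that the bromo member would have the lower barrier does not hold: the barrier in electronic energy above the reactant at its lowest located minimum at ωB97M-V/def2-TZVP//B3LYP-D3(BJ)/def2-SVP in the gas phase for the fluoro member, 24.2 kcal/mol, is lower than that for the bromo member, 25.9 kcal/mol. As for the size, the blind forecast of 2.0 kcal/mol for the gap by which the bromo member would lie below the other, both barriers taken in electronic energy above the reactant at its lowest located minimum at ωB97M-V/def2-TZVP//B3LYP-D3(BJ)/def2-SVP in the gas phase, came out 3.7 kcal/mol too large. In the calculation, the barrier in electronic energy above the reactant at its lowest located minimum at ωB97M-V/def2-TZVP//B3LYP-D3(BJ)/def2-SVP in the gas phase of the bromo member lies 1.7 kcal/mol above that of the fluoro member.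

How far has each bond come at the saddle point? By bond order is meant the Wiberg bond order in the IAO basis, by charge the IAO charge, at B3LYP-D3(BJ)/def2-SVP. The new bond on the halogen's carbon is C4-C1, and the bond to compare it with is O7-C9. At the transition state of the fluoro member, C4-C1 is less advanced than O7-C9, and at the transition state of the bromo member, O7-C9 is further along than C4-C1. On the position along the path, the transition state is early in both members.

What do the two saddle points show side by side? The two members are about the same in the share of its change in bond order that C4-C1 has made, the share of its change in bond order that O7-C9 has made, the charge on C4, the charge on O7 and the charge on C9, all at the transition state. At the carbon that bears the halogen, the charge on C1 at the transition state of the fluoro member, 0.21 e, is more positive than that at the transition state of the bromo member, -0.15 e.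

Where does the step end? For the two products, the reaction energy in electronic energy between the reactant and the product, each at its lowest located minimum at ωB97M-V/def2-TZVP//B3LYP-D3(BJ)/def2-SVP in the gas phase for the fluoro member, -35.9 kcal/mol, and that for the bromo member, -35.6 kcal/mol, are about the same.

What do the energies at the geometry's own level show? There, the barrier in electronic energy above the reactant at its lowest located minimum at B3LYP-D3(BJ)/def2-SVP in the gas phase for the fluoro member, 19.7 kcal/mol, is lower than that for the bromo member, 21.2 kcal/mol.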